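The question is how high the barrier of the step `O=[S@@:8](c1ccc(OC(F)(F)F)cc1)[O:2][CH2:5][CH:3]=[CH2:6]>>O=[S@:8](c1ccc(OC(F)(F)F)cc1)([CH2:6][CH:3]=[CH2:5])=[O:2]` is, how long the bonds C6-S8 and C5-O2 are at the transition state, and where that saddle point stands between reactant and product.

At first sight the forecaster reasoned that a lone pair on sulfur would act as the nucleophile toward the far alkene carbon C6. It pictured S8, O2, C5, C3 and C6 joined in a closed loop of five atoms. It assumed that O2 would stay on sulfur and would become the second sulfonyl oxygen.

The drawn structures show what must change. In the reactant the allyl chain hangs on O2 through C5, O2 is bonded to S8, and S8 also bears a doubly bonded oxygen and the aryl ring with its trifluoromethoxy group. In the product the allyl chain hangs on S8 through C6, and S8 bears two doubly bonded oxygens. So C6-S8 forms and C5-O2 breaks. C6-C3 drops to a single bond, C3-C5 rises to a double bond, and O2-S8 rises to a double bond.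

The step drawn here, read from left to right, is a [2,3] rearrangement of an allyl sulfinate to an allyl sulfone.

The forecaster judged the allyl group to be an ordinary one with no substituents on C3 or C6. It reasoned that nothing special would stabilise or destabilise the developing charges. It thought that the trifluoromethoxy group would leave the aryl ring electron-poor. The forecaster argued that such a ring should lower the nucleophilicity of sulfur, and it argued that the ring should also make the sulfinate oxygen a better leaving group. It concluded that these two effects would largely cancel. So the forecaster expected a barrier typical of unactivated allyl sulfinates.

The forecaster reasoned that the sulfone would be strongly favoured, since a sulfur-carbon bond plus a second sulfur-oxygen double bond should be worth considerably more than the sulfur-oxygen and carbon-oxygen single bonds given up. From that it expected the transition state to lie on the reactant side. It expected C5-O2 to be stretched beyond its normal single-bond length. It expected C6-S8 to be still long, since a sulfur-carbon bond should be intrinsically long and the attack should trail. Bond breaking somewhat ahead of bond making and a strongly downhill reaction would point, to the forecaster, to an early transition state.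

Now the calculation takes over. Unless something else is named, an energy here is an electronic energy at ωB97M-V/def2-TZVP on geometries from B3LYP-D3(BJ)/def2-SVP in the gas phase, and a barrier is counted from the reactant at its lowest located minimum. The energy balance of the step is a -13.0 kcal/mol reaction energy in electronic energy between the separate, relaxed molecules of the two sides at ωB97M-V/def2-TZVP//B3LYP-D3(BJ)/def2-SVP in the gas phase. The located transition state has a single imaginary frequency of 338i cm-1.

How high is the climb to that point? The climb itself is a barrier in electronic energy above the reactant at its lowest located minimum at ωB97M-V/def2-TZVP//B3LYP-D3(BJ)/def2-SVP in the gas phase that comes to 35.0 kcal/mol. The blind forecast of 28.0 kcal/mol for the barrier in electronic energy above the reactant at its lowest located minimum at ωB97M-V/def2-TZVP//B3LYP-D3(BJ)/def2-SVP in the gas phase came out 7.0 kcal/mol too low.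

What of the bond being broken? The computed path has C5-O2 measuring 1.43 Å at the reactant end of the path, and then C5-O2 measuring 2.03 Å at the transition state. The forecast of 2.05 Å for C5-O2 came out 0.02 Å too long, which counts as a hit.

And the bond being made? The path ends with C6-S8 measuring 1.84 Å at the product end of the path, and its saddle point has C6-S8 measuring 2.53 Å at the transition state. The forecast of 2.45 Å for C6-S8 came out 0.08 Å too short, which counts as a hit.

The last question concerns the position of the saddle point, and it needs a measure of the bonds themselves. Here bond orders are Wiberg bond orders in the IAO basis and charges are IAO charges, at B3LYP-D3(BJ)/def2-SVP. The saddle point carries a C6-S8 bond order of 0.22 at the transition state and a C5-O2 bond order of 0.38. The three-carbon chain has a C3-C5 bond order of 1.41 and a C6-C3 bond order of 1.51. Between oxygen and sulfur stands an O2-S8 bond order of 1.00.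

The charges on O2 and S8 come next. The path starts with O2 with a charge of -0.57 e at the reactant end of the path, and the saddle point has O2 with a charge of -0.74 e at the transition state. For sulfur the pair is S8 with a charge of 1.24 e at the reactant end of the path and S8 with a charge of 1.45 e at the transition state.

Progress along each bond can be stated directly. C6-S8 stands at 30% of its change in bond order. C5-O2 stands at 60% of its change in bond order. The two forming and breaking bonds have made 45% of their change in bond order on average, with a synchronicity of 0.67 at the transition state. The imaginary mode tells of the same pair. Of the stretching of the two forming and breaking bonds in the imaginary mode, C5-O2 makes up 84%. Along the path the bonds change in one stage. The blind forecast that the transition state would be early does not hold: the saddle point is central.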